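What is the barrier of this step, and which of its numbers should I quote?

Let us start with the drawing: `CO[B:6](OC)[C@H:3]1[CH:2]=[CH:9][CH:7]=[C:4]1Cl>>CO[B:6](OC)[C@@H:2]1[CH:3]=[C:4](Cl)[CH:7]=[CH:9]1`. On the left, the boron atom B6 carries two methoxy groups and is bonded to the saturated ring carbon C3. Next to C3 stand C2, a ring carbon with one hydrogen, and C4, which bears the chlorine. C2 is doubly bonded to C9, and C4 is doubly bonded to C7. On the right, B6 is bonded to C2 and the chlorine is still on C4. So B6-C3 breaks and B6-C2 forms. C3-C4 rises to a double bond, C9-C7 rises to a double bond, C2-C9 drops to a single bond and C7-C4 drops to a single bond. The step drawn here, read from left to right, is a [1,5]-sigmatropic shift of a boryl group around a cyclopentadiene ring.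

What might one foresee from the structures alone? The forecaster pictured a bridged transition state with B6 shared between C2 and C3. The forecaster reasoned that the empty orbital on boron should make such a shift easy. It reasoned that the oxygen lone pairs would weaken that orbital as an acceptor and make the bridge cost more. For the two ends, the forecaster reasoned that a chlorine on an internal diene carbon should be slightly favoured. It also thought that moving the boryl group away from the chlorinated carbon should help. The product was expected to lie below the reactant.

Now to your question. One saddle point can be quoted as several numbers, all correct, so we first fix what we quote. Here the level is ωB97M-V/def2-TZVP//B3LYP-D3(BJ)/def2-SVP in the gas phase, energies are told in electronic energy and a barrier is measured from the reactant at its lowest located minimum, save where something else is named. For this step the calculation arrives at a barrier that comes to 14.3 kcal/mol above the reactant at its lowest located minimum, in electronic energy at ωB97M-V/def2-TZVP//B3LYP-D3(BJ)/def2-SVP in the gas phase. Concerning the height, the blind forecast of 22.0 kcal/mol for the barrier in electronic energy above the reactant at its lowest located minimum at ωB97M-V/def2-TZVP//B3LYP-D3(BJ)/def2-SVP in the gas phase was 7.7 kcal/mol too high.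

Next comes the method of calculation. Level after level on the same structures (the saddle point and the minima on both sides, from B3LYP-D3(BJ)/def2-SVP), the barrier in electronic energy above the reactant at its lowest located minimum in the gas phase reads 15.2 kcal/mol at B3LYP-D3(BJ)/def2-SVP, 12.9 kcal/mol at M06-2X/def2-TZVP, 14.8 kcal/mol at ωB97X-D/6-311+G(d,p), 14.3 kcal/mol at ωB97X-D/def2-SVP and 14.3 kcal/mol at ωB97M-V/def2-TZVP. Take the shifts one by one. Going from B3LYP-D3(BJ)/def2-SVP to M06-2X/def2-TZVP//B3LYP-D3(BJ)/def2-SVP, in electronic energy in the gas phase, lowers the barrier, counted from the reactant at its lowest located minimum, by 2.3 kcal/mol. In the same way, going from B3LYP-D3(BJ)/def2-SVP to ωB97X-D/6-311+G(d,p)//B3LYP-D3(BJ)/def2-SVP, in electronic energy in the gas phase, moves the barrier, counted from the reactant at its lowest located minimum, by 0.4 kcal/mol: the two values count as about the same. Likewise, going from B3LYP-D3(BJ)/def2-SVP to ωB97X-D/def2-SVP//B3LYP-D3(BJ)/def2-SVP, in electronic energy in the gas phase, moves the barrier, counted from the reactant at its lowest located minimum, by 0.9 kcal/mol: the two values count as about the same.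

Where does the step lead? The path ends with a reaction energy of 0.6 kcal/mol between the minima at the two ends of the path, in electronic energy at ωB97M-V/def2-TZVP//B3LYP-D3(BJ)/def2-SVP in the gas phase. The same path also has a reaction energy of 1.0 kcal/mol between the minima at the two ends of the path, in electronic energy at B3LYP-D3(BJ)/def2-SVP in the gas phase. The step further shows a reaction energy of -1.2 kcal/mol between the reactant and the product, each at its lowest located minimum, in electronic energy at ωB97M-V/def2-TZVP//B3LYP-D3(BJ)/def2-SVP in the gas phase. On the energy of the two ends, the blind forecast of -1.5 kcal/mol for the reaction energy in electronic energy between the reactant and the product, each at its lowest located minimum at ωB97M-V/def2-TZVP//B3LYP-D3(BJ)/def2-SVP in the gas phase was 0.3 kcal/mol too low, which counts as a hit.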